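Student: What happens to the bonds in `COC(=O)C[C:7]#[N+:8][S-:4].C1COC([C:2]#[N:5])O1>>COC(=O)C[c:7]1[n:8][s:4][c:2](C2OCCO2)[n:5]1`, and how high is the climb?

Tutor: Let's begin with the groups on the reacting atoms, reading them straight off the drawing. C7 carries a methylene group, and that methylene group is joined to the ester group. C7 is triple-bonded to N8, and N8 holds S4 at the end of the chain; the drawing puts a formal positive charge on N8 and a formal negative charge on S4. In the other molecule, C2 and N5 make up the cyano group, and C2 is joined to a ring carbon that stands between two oxygens. That ring has five atoms. Partner A is `COC(=O)C[C:7]#[N+:8][S-:4]`, which bears S4, C7 and N8, and partner B is `[N:5]#[C:2]C1OCCO1`, which bears C2 and N5. The step drawn here, read from left to right, is a 1,3-dipolar cycloaddition of a nitrile sulfide to a cyano group.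

Now compare the two sides of the drawing. Two bonds form, C7-N5 and S4-C2, and they close a new ring of C7, N8, S4, C2 and N5. The ester side chain stays on C7 and the ring with its two oxygens stays on C2. That leaves several things open. What becomes of the two triple bonds, C7-N8 and N5-C2? How long are the new bonds at the transition state? Where between reactants and product does it lie? What does it cost to reach it?

Take the lengths. The saddle point has a single imaginary frequency of 307i cm-1, and its optimised structure shows 2.17 Å for C7-N5 and 2.56 Å for S4-C2 at the transition state. For comparison, the product end has C7-N5 measuring 1.37 Å at the product end of the path and S4-C2 measuring 1.74 Å.

For the next question we need a measure of bonding as well: the bond orders are of Wiberg's kind, in the IAO basis and the charges are IAO charges, at B3LYP-D3(BJ)/def2-SVP. How far have the new bonds come, then? The bond order of C7-N5 at the transition state, 0.23, and that of S4-C2, 0.26, are about the same, and on average the two forming bonds stand at 20% of their change in bond order at the transition state. And the two triple bonds? For those, the calculation has a bond order of 2.28 for C7-N8 and a bond order of 2.62 for N5-C2. Where does that place the saddle point? The transition state is early, and along the path the bonds change in one stage.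

Next, which partner passes electrons to the other? Partner A has given up 0.11 e of charge at the transition state, and partner B has taken up 0.11 e of charge at the transition state.

Turning to energies, the level is ωB97X-D/def2-TZVP//B3LYP-D3(BJ)/def2-SVP in the gas phase, the energies are given in electronic energy and a barrier is counted from the separated molecules, unless something else is named. What does it cost to bend each partner into its shape at the saddle point? The electronic distortion energy of partner B at B3LYP-D3(BJ)/def2-SVP in the gas phase, 6.2 kcal/mol, is smaller than that of partner A, 15.2 kcal/mol. Set against that cost is an electronic interaction energy of -21.4 kcal/mol between the two distorted partners at the transition state at B3LYP-D3(BJ)/def2-SVP in the gas phase.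

How high, then, is the climb from the separated molecules? The calculation finds a 7.1 kcal/mol barrier in electronic energy above the separated molecules at ωB97X-D/def2-TZVP//B3LYP-D3(BJ)/def2-SVP in the gas phase. And where does the step end? It ends with a -60.4 kcal/mol reaction energy in electronic energy between the separate, relaxed molecules of the two sides at ωB97X-D/def2-TZVP//B3LYP-D3(BJ)/def2-SVP in the gas phase.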